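The bonds to be made in `CCC[C:4]#[N+:7][S-:6].c1ccc([C:3]#[CH:8])nc1>>CCC[c:4]1[n:7][s:6][c:3](-c2ccccn2)[cH:8]1` are C4-C8 and S6-C3. The step drawn here, read from left to right, is a 1,3-dipolar cycloaddition of a nitrile sulfide to an alkyne. The nitrile sulfide `CCC[C:4]#[N+:7][S-:6]` has a propyl group on C4, a triple bond between C4 and N7, and S6 attached to N7; N7 carries the formal positive charge and S6 the formal negative charge. The alkyne `[CH:8]#[C:3]c1ccccn1` is an ethynylpyridine: its triple bond joins C3 to C8, C8 carries one hydrogen, and C3 is attached to the pyridine ring at the carbon next to the ring nitrogen. The product `CCC[c:4]1[cH:8][c:3](-c2ccccn2)[s:6][n:7]1` is an isothiazole, a five-membered ring of one sulfur, one nitrogen and three carbons, and it has no formal charges. No pair of bonded atoms comes apart in this step: C4-N7 is a triple bond on the left and a ring bond on the right, and C8-C3 is likewise a triple bond on the left and a ring bond on the right. As drawn, S6 bonds to the pyridine-bearing carbon C3 and the propyl-bearing C4 bonds to the hydrogen-bearing C8, which places C8 between the two substituted ring carbons. Reaction energies are differences between the separate, relaxed molecules of the two sides; all energies are electronic energies in the gas phase; one set of geometries, optimised at B3LYP-D3(BJ)/def2-SVP, serves both levels. At B3LYP-D3(BJ)/def2-SVP this step's reaction energy is -84.4 kcal/mol; at ωB97M-V/def2-TZVP it is -88.1 kcal/mol, a shift of -3.7 kcal/mol. For this class (396 counted steps), the median shift is -6.5 kcal/mol and eight of ten fall between -8.3 kcal/mol and -4.7 kcal/mol; this step is among those counted and lies over that span. For a further step in this class, the reaction energy at ωB97M-V/def2-TZVP is estimated as the one at B3LYP-D3(BJ)/def2-SVP less 6.5 kcal/mol, with a margin of 1.8 kcal/mol, as far as that span reaches from the median; it is the shift's spread that the margin measures: how near either level comes to the true value is another matter. For this step the rule yields -84.4 kcal/mol less 6.5 kcal/mol, that is -90.9 kcal/mol, where ωB97M-V/def2-TZVP gives -88.1 kcal/mol, 2.8 kcal/mol away, outside the margin.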